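What the forecaster had before it were two drawn molecules, the list of bonds that change, and the method by which the answer would be obtained. What it lacked was any geometry, any orbital energy and any energy of the calculation. The case is laid out here in that order: the structures, the reasoning from them, and then the calculated values, each with its verdict.

The reaction is `CC(=O)[C:7]#[N+:3][O-:2].CN(C)[CH:8]=[CH2:4]>>CC(=O)[C:7]1=[N:3][O:2][C@H:8](N(C)C)[CH2:4]1`. For naming, partner A is `CC(=O)[C:7]#[N+:3][O-:2]`, which bears O2, N3 and C7, and partner B is `[CH2:4]=[CH:8]N(C)C`, which bears C4 and C8. In partner A the oxygen O2 carries a formal negative charge and the nitrogen N3 a formal positive one, and C7 is joined to N3 by a drawn triple bond while also bearing an acetyl group. In partner B the carbon C8 carries the dimethylamino group, and C4 is the unsubstituted methylene end of the double bond. As drawn, C7-C4 forms and O2-C8 forms. The product `CC(=O)C1=NO[C@H](N(C)C)C1` therefore contains a ring of five atoms, with the amino group on the ring carbon next to oxygen.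

The forecaster reasoned that the acetyl group would draw electron density out of the dipole and leave C7 open to attack. It reasoned that the amino group would push density through the double bond onto C4. Donation from C4 toward C7 was therefore expected to be the main interaction between the two molecules. The forecaster concluded that the carbon-carbon contact should be the tighter of the two at the saddle point, and that the carbon-oxygen contact should still be distinctly longer. Because this interaction would carry charge from one molecule to the other, the forecaster expected a saddle point early on the path, with both new bonds still long. For the barrier, the forecaster argued that additions of this kind of dipole to plain alkenes should already be easy. It thought that the pairing at hand would narrow the orbital gap and would offset part of the cost of bending the dipole, so that the barrier should be lower still.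

The geometry comes first. The optimised saddle point, in which the reacting atoms form a ring of five, has C7-C4 measuring 2.30 Å at the transition state. On this distance, the forecast of 2.18 Å for C7-C4 was 0.12 Å too short, which counts as a hit. The second contact of the ring appears as O2-C8 measuring 3.15 Å. The forecast of 2.75 Å for O2-C8 was 0.40 Å too short.

How far the bonding has come at this geometry needs a definition: by bond order is meant the Wiberg bond order in the IAO basis, by charge the IAO charge, at B3LYP-D3(BJ)/def2-SVP. With that measure, C7-C4 stands at 22% of its change in bond order at the transition state, and O2-C8 stands at 7% of its change in bond order. Over both contacts, on average the two forming bonds stand at 14% of their change in bond order. The flow of charge between the molecules is also available: partner B has given up 0.19 e of charge at the transition state. Concerning the place of the saddle point on the path, the blind forecast that the transition state would be early holds: the saddle point is early.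

The energy remains, and its convention is stated once: energies are given in electronic energy at ωB97M-V/def2-TZVP//B3LYP-D3(BJ)/def2-SVP in the gas phase, unless something else is named, and a barrier is counted from the separated molecules. The calculation arrives at a 3.7 kcal/mol barrier in electronic energy above the separated molecules at ωB97M-V/def2-TZVP//B3LYP-D3(BJ)/def2-SVP in the gas phase. Set against that value, the blind forecast of 7.5 kcal/mol for the barrier in electronic energy above the separated molecules at ωB97M-V/def2-TZVP//B3LYP-D3(BJ)/def2-SVP in the gas phase was 3.8 kcal/mol too high.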